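Bonds to make in `Br[C:2]([CH:8]=[CH2:7])=[CH2:3].Fc1ccc([CH:1]=[O:9])cc1>>Fc1ccc([C@@H:1]2[CH2:3][C:2](Br)=[CH:8][CH2:7][O:9]2)cc1`: C3-C1 and C7-O9, two new bonds, one from each end of the four-carbon chain of `[CH2:7]=[CH:8][C:2](=[CH2:3])Br` into the carbonyl group of `[O:9]=[CH:1]c1ccc(F)cc1`. No bond breaks outright. Reading the drawing, C1-O9 drops to a single bond, C3-C2 drops to a single bond and C8-C7 drops to a single bond, while C2-C8 rises to a double bond. Bromine stays on C2, the fluorinated benzene ring stays on C1, and the product `Fc1ccc([C@@H:1]2[CH2:3][C:2](Br)=[CH:8][CH2:7][O:9]2)cc1` carries a six-membered ring made of C1, C3, C2, C8, C7 and O9.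

The step drawn here, read from left to right, is a hetero-Diels-Alder reaction of a diene with a heterodienophile.

The saddle point of this step was optimised at B3LYP-D3(BJ)/def2-SVP in gas phase, and so were the minima on both sides. At the saddle point the reacting atoms form a ring of six atoms, exo in shape. Every other level in these notes is a single point on those same geometries, with nothing reoptimised. Open questions for later me: which way does the barrier move at each of the other levels, and by how much? How high is it at each one? And what does the reaction energy read at each?

What follows is electronic energy at B3LYP-D3(BJ)/def2-SVP in the gas phase, with each barrier counted from the separated molecules, wherever nothing else is named.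

Shifts come first, each counted from the geometry's own level, starting with the level that has the other basis set and then taking the two other functionals. Starting there, going from B3LYP-D3(BJ)/def2-SVP to B3LYP/6-31G(d)//B3LYP-D3(BJ)/def2-SVP, in electronic energy in the gas phase, raises the barrier, counted from the separated molecules, by 7.1 kcal/mol (this shift includes the effect of dropping the dispersion correction). Next in the row, going from B3LYP-D3(BJ)/def2-SVP to PBE0-D3(BJ)/def2-SVP//B3LYP-D3(BJ)/def2-SVP, in electronic energy in the gas phase, lowers the barrier, counted from the separated molecules, by 2.1 kcal/mol. For the remaining level, going from B3LYP-D3(BJ)/def2-SVP to ωB97X-D/def2-SVP//B3LYP-D3(BJ)/def2-SVP, in electronic energy in the gas phase, raises the barrier, counted from the separated molecules, by 3.5 kcal/mol.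

Now the barriers themselves, beginning at home. The saddle point has a barrier of 21.5 kcal/mol in electronic energy above the separated molecules at B3LYP-D3(BJ)/def2-SVP in the gas phase. On the same structures, the calculation assigns a barrier of 28.6 kcal/mol in electronic energy above the separated molecules at B3LYP/6-31G(d)//B3LYP-D3(BJ)/def2-SVP in the gas phase. The next entry for this saddle point is a barrier of 19.4 kcal/mol in electronic energy above the separated molecules at PBE0-D3(BJ)/def2-SVP//B3LYP-D3(BJ)/def2-SVP in the gas phase. The row closes with a barrier of 25.0 kcal/mol in electronic energy above the separated molecules at ωB97X-D/def2-SVP//B3LYP-D3(BJ)/def2-SVP in the gas phase.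

That leaves the two ends of the step, the separated reactants against the ring product, in the same order of levels. At home the step has a -23.2 kcal/mol reaction energy in electronic energy between the separate, relaxed molecules of the two sides at B3LYP-D3(BJ)/def2-SVP in the gas phase. The single points then give a -17.2 kcal/mol reaction energy in electronic energy between the separate, relaxed molecules of the two sides at B3LYP/6-31G(d)//B3LYP-D3(BJ)/def2-SVP in the gas phase. After that comes a -32.0 kcal/mol reaction energy in electronic energy between the separate, relaxed molecules of the two sides at PBE0-D3(BJ)/def2-SVP//B3LYP-D3(BJ)/def2-SVP in the gas phase. The remaining entry is a -29.5 kcal/mol reaction energy in electronic energy between the separate, relaxed molecules of the two sides at ωB97X-D/def2-SVP//B3LYP-D3(BJ)/def2-SVP in the gas phase.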